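At the reactant end of the path stand two partners, the azide `COC[N:5]=[N+:6]=[N-:3]` and the alkene `CC(C)/[CH:2]=[CH:1]/C`. The reaction as drawn is `COC[N:5]=[N+:6]=[N-:3].CC(C)/[CH:2]=[CH:1]/C>>COC[N:5]1[N:6]=[N:3][C@H:2](C(C)C)[C@H:1]1C`. As drawn, from left to right, this step is a 1,3-dipolar cycloaddition of an azide to an alkene.

The azide is a chain of three nitrogen atoms, N5, N6 and N3. N5 carries the methoxymethyl group, N6 bears the formal positive charge and N3 the formal negative charge. The alkene has its double bond between C1 and C2; C1 carries a methyl group and C2 an isopropyl group. The drawing joins the two ends of the nitrogen chain to the two alkene carbons, N5 to C1 and N3 to C2. So two bonds form, N5-C1 and N3-C2, and a ring closes. Each alkene carbon gains a nitrogen neighbour, and each end of the chain gains a carbon neighbour. C1-C2 drops to a single bond, and N5-N6 drops to a single bond as well. N6-N3 is drawn double on both sides. The product `COC[N:5]1[N:6]=[N:3][C@H:2](C(C)C)[C@H:1]1C` holds a five-membered ring of three nitrogen and two carbon atoms. C1 keeps its methyl group, C2 its isopropyl group and N5 its methoxymethyl group.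

Throughout, the level is B3LYP-D3(BJ)/def2-SVP in the gas phase, the energies are given in electronic energy and a barrier is counted from the complex of the two partners, unless something else is named. For the bonds, the charges are IAO charges and the bond orders are of Wiberg's kind, in the IAO basis. The path has a single stage. The atoms to look at are N5 and C1, and N3 and C2, the two pairs that the ring joins: once 3% of the stretch of the path in which the bonds change lies behind, the electronic energy at B3LYP-D3(BJ)/def2-SVP in the gas phase has come to 13.3 kcal/mol above the complex of the two partners; N5-C1 measures 2.52 Å (bond order 0.06), N3-C2 measures 2.62 Å (0.06).

Where does the transition state lie? 43% of the stretch of the path in which the bonds change lies before the transition state.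

How high is the barrier to that transition state? The calculation gives a barrier that comes to 21.5 kcal/mol above the complex of the two partners, in electronic energy at B3LYP-D3(BJ)/def2-SVP in the gas phase. Beside it stands a barrier that comes to 25.9 kcal/mol above the complex of the two partners, in electronic energy at ωB97M-V/def2-TZVP//B3LYP-D3(BJ)/def2-SVP in the gas phase.

How far have the two forming bonds changed at the transition state? At the transition state the two forming bonds stand, on average, at 33% of their change in bond order; under 40% counts as early and over 60% as late, so it is early; the per cent of the stretch measures something else, the place on the way.

N5-C1 and N3-C2 are the bonds to look at there: once 43% of the stretch of the path in which the bonds change lies behind, the electronic energy at B3LYP-D3(BJ)/def2-SVP in the gas phase has come to 21.5 kcal/mol above the complex of the two partners; N5-C1 measures 2.18 Å (bond order 0.30), N3-C2 measures 2.16 Å (0.35). The path goes on beyond the point at 43% of that stretch: the energy there is still 43.1 kcal/mol above the minimum at the product end of the path. The step comes out with a reaction energy of -21.6 kcal/mol between the minima at the two ends of the path, in electronic energy at B3LYP-D3(BJ)/def2-SVP in the gas phase.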